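Look at the drawn structures first: `[CH3:4]O/N=C(\C#N)C(NC1C[C@@](C)(ON=1)CC)=O.C1(=O)c2c(C(=O)[N:1]1[O:6])cccc2>>C[C@]1(ON=C(NC(/C(=N/O[CH2:4])C#N)=O)C1)CC.c1ccc2c(c1)C(=O)[N:1]([OH:6])C2=O`. On the left you have the substrate, with a methyl group on the oxime oxygen, and the phthalimide oxyl, whose radical centre is O6, bonded to N1. On the right, C4 is a carbon radical and O6 carries the former H4 in the hydroxy imide. The C4-H4 bond breaks and the H4-O6 bond forms.

Read left to right, the step is a hydrogen atom transfer to the phthalimide N-oxyl radical.

What can you say from the drawings alone? The forecaster saw the drawings, the bonds that change, the method and the questions, but no number. The forecaster judged the C4-H4 bond to be fairly strong. It reasoned that the neighbouring oxygen would give the carbon radical some stabilisation through its lone pair. It thought that the cyano group and the amide carbonyl would make that lone pair less available. The forecaster judged the new oxygen-hydrogen bond to be weaker than C4-H4, so the step should be endothermic. The abstracting radical should be electrophilic and the methyl group should be deactivated by the oxime unit, so polar assistance should be weak. The forecaster argued that both factors would push the barrier up. The forecaster expected lost soft modes and the zero-point drop to roughly offset each other, with a small net increase in free energy. Because the step should be endothermic, the forecaster expected a late transition state. It expected C4-H4 to be clearly stretched there and H4-O6 to stay stretched relative to its final length.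

Now, what does the calculation find? For everything below, numbers mean gas-phase free energy (Grimme's treatment of low modes, 1 atm and 298 K), measured from the two partners' complex. The source of the energies and coordinates is a neural network potential named OrbMol v2. The potential approximates ωB97M-V with def2-TZVPD. Every electronic energy carries a correction from a small network taught on similar steps at the potential's target DFT level.

What does the step cost overall? The two sides differ by an energy of reaction of 18.4 kcal/mol from the first minimum to the last, where the products remain together as one complex. And how high is the climb? This step carries a barrier that comes to 25.7 kcal/mol. The blind guess of 20.5 kcal/mol for the barrier was 5.2 kcal/mol too low. The start is one located arrangement of the partners, in one conformer, which need not be the lowest.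

Turn now to the geometry, and take the imide oxygen on its own nitrogen. The three pictures show an N1-O6 separation of 1.25 Å at the start of the path, an N1-O6 distance of 1.33 Å at the saddle and an N1-O6 distance of 1.36 Å at the path's end.

What about the bond that breaks? The reactant has a C4-H4 separation of 1.09 Å at the path's start, and the saddle point has C4-H4 measuring 1.37 Å in the transition state. The forecast of 1.31 Å for C4-H4 lay 0.06 Å too short.

And the bond that forms? The product has H4-O6 of length 0.97 Å at the product end, and the saddle point has an H4-O6 distance of 1.18 Å in the transition structure. The forecast of 1.20 Å for H4-O6 came out 0.02 Å too long. The thermal terms come from the potential without the correction.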